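`Cl[c:9]1o[cH:4][cH:5][cH:3]1.FC(F)C[CH:2]=[O:8]`

The bonds to make are C4-C2 and C9-O8, and the whole job is written here: `Cl[c:9]1o[cH:4][cH:5][cH:3]1.FC(F)C[CH:2]=[O:8]>>FC(F)C[C@H:2]1[C@H:4]2O[C@:9](Cl)([CH:3]=[CH:5]2)[O:8]1`. As drawn, from left to right, this step is a hetero-Diels-Alder reaction of a diene with a heterodienophile.

Reading the drawing atom by atom, the aldehyde carbon C2, which carries the difluoroethyl chain, ends up bonded to C4, a ring carbon of the chlorofuran next to the ring oxygen. The aldehyde oxygen O8 goes to C9, the ring carbon that holds the chlorine. Nothing has to be cut outright, but the drawn double bonds move. C2-O8 drops to a single bond, C4-C5 and C3-C9 each drop to a single bond, and C5-C3 rises to a double bond. The furan's ring oxygen stays on C4 and C9, now as a bridge across the new skeleton, and C9 keeps its chlorine.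

The saddle point and the minima on both sides were optimised at B3LYP-D3(BJ)/def2-SVP. At the saddle point the reacting atoms form a ring of six atoms, and the shape is exo. The other two levels here, ωB97M-V/def2-TZVP and ωB97X-D/def2-SVP, are single points on those same structures.

A barrier quoted in a paper is a barrier at some level, and that leaves three plain questions for a chemist reading one. How far does the figure move from the level of the optimisation to each of the others? How high is the barrier at each level? And where do the two sides of the reaction end up relative to each other? Unless the sentence names something else, read every energy as electronic energy at B3LYP-D3(BJ)/def2-SVP in the gas phase and every barrier as measured from the separated molecules.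

Start with the shifts. The first single point swaps both method and basis set. Set against B3LYP-D3(BJ)/def2-SVP, ωB97M-V/def2-TZVP//B3LYP-D3(BJ)/def2-SVP raises the barrier, counted from the separated molecules, by 1.6 kcal/mol; both barriers are in electronic energy in the gas phase. The second single point keeps the basis set of the optimisation and swaps the method. Set against B3LYP-D3(BJ)/def2-SVP, ωB97X-D/def2-SVP//B3LYP-D3(BJ)/def2-SVP raises the barrier, counted from the separated molecules, by 2.1 kcal/mol; both barriers are in electronic energy in the gas phase.

Now the barriers themselves, in the same order, with the level of the optimisation at the head. Keeping the structures of the saddle point and of the minima on both sides as B3LYP-D3(BJ)/def2-SVP gave them, the barrier in electronic energy above the separated molecules in the gas phase is 20.3 kcal/mol at B3LYP-D3(BJ)/def2-SVP, 21.9 kcal/mol at ωB97M-V/def2-TZVP and 22.4 kcal/mol at ωB97X-D/def2-SVP.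

Then the balance between the two sides, the separate chlorofuran and aldehyde against the adduct, in that order again. The calculation starts from a reaction energy of 1.1 kcal/mol between the separate, relaxed molecules of the two sides, in electronic energy at B3LYP-D3(BJ)/def2-SVP in the gas phase. Next comes a reaction energy of -3.0 kcal/mol between the separate, relaxed molecules of the two sides, in electronic energy at ωB97M-V/def2-TZVP//B3LYP-D3(BJ)/def2-SVP in the gas phase. The remaining figure is a reaction energy of -2.8 kcal/mol between the separate, relaxed molecules of the two sides, in electronic energy at ωB97X-D/def2-SVP//B3LYP-D3(BJ)/def2-SVP in the gas phase.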